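`C[N-:3][N+:8]#[C:6]C(F)(F)F.C/[CH:5]=[CH:7]/C>>C[N:3]1[N:8]=[C:6](C(F)(F)F)[C@@H:5](C)[C@@H:7]1C`

`C[N-:3][N+:8]#[C:6]C(F)(F)F.C/[CH:5]=[CH:7]/C=O>>C[N:3]1[N:8]=[C:6](C(F)(F)F)[C@@H:5](C)[C@@H:7]1C=O`

One class holds both reactions shown: taken from left to right as drawn, either one is a 1,3-dipolar cycloaddition of a nitrile imine to an alkene.

Both reactions have the same nitrile imine on the left-hand side: a chain of N3, N8 and C6, with a methyl group on N3, a trifluoromethyl group on C6, a negative formal charge on N3 and a positive one on N8. Beside it stands an alkene whose double bond joins C5 and C7, with a methyl group on C5. In the methyl member the alkene bears a methyl group on C7; in the formyl member it bears a formyl group there. The right-hand side of each member is one neutral molecule, a ring of five atoms running N3, N8, C6, C5, C7. Two bonds form in both members: C6-C5 and N3-C7. No bond is gone altogether on the right-hand side. C5-C7 drops to a single bond. C6-N8, a triple bond as drawn on the left-hand side, is a double bond on the right-hand side, and the formal charges on N3 and N8 are gone. The one group that is changed is the substituent on C7, methyl in the methyl member and formyl in the formyl member. On both sides it sits directly on C7, an atom whose bonds change; on the right-hand side that ring carbon is bonded to N3.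

The same structures, those optimised in the gas phase, are used in both media; which member has the lower, that is the more negative, reaction energy is said only for differences above 1.0 kcal/mol; right-hand side less left-hand side, taken between the separate, relaxed molecules of the two sides: that is either member's reaction energy; only the medium changes; the reaction energies stay electronic and at B3LYP-D3(BJ)/def2-SVP. The methyl member has a reaction energy of -71.1 kcal/mol in the gas phase, the formyl member one of -64.3 kcal/mol; the two differ by 6.8 kcal/mol, with the methyl member the lower. In a conductor-like polarizable continuum model of acetonitrile, -71.0 kcal/mol is computed as the reaction energy of the methyl member, -62.5 kcal/mol as that of the formyl member; the two differ by 8.5 kcal/mol, with the methyl member the lower. Subtracting the methyl member's reaction energy from the formyl member's gives the energy of a formal exchange: the formyl member's reaction forwards, the methyl member's backwards. The methyl member's reaction energy shifts by +0.1 kcal/mol between the gas phase and the conductor-like model of acetonitrile; the formyl member's shifts by +1.8 kcal/mol; the difference reads +6.8 kcal/mol in the gas phase and +8.5 kcal/mol in the conductor-like model of acetonitrile and so changes by 1.7 kcal/mol. Within the class (149 counted pairs from 178 reactions), the median shift of a reaction energy is 1.1 kcal/mol in size, the median change of a difference 0.8 kcal/mol; eight in ten differences change by 1.2 kcal/mol or less; a lower member is named in the gas phase in 101 pairs; in the conductor-like model of acetonitrile that member stays lower in 87, gives way in none, and the call is too close in 14; this pair is part of that count. If the pair is a new one of this class, carry the difference in the gas phase over unchanged; eight times out of ten the difference in the conductor-like model of acetonitrile lies within 1.2 kcal/mol of that; of the 101 ranked pairs the ranking survives in 87; for a single reaction energy the median shift is 1.1 kcal/mol, above the difference's 0.8 kcal/mol yet under two times that; the counts compare one setting with the other and give no verdict on the continuum model. In this pair the difference changes by 1.7 kcal/mol, outside the rule's 1.2 kcal/mol; in the gas phase as in the conductor-like model of acetonitrile, the lower reaction energy belongs to the methyl member.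

How often such an estimate holds was counted on some computed cases of the class; for further cases it may hold less often.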